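Seeing a nitrile oxide next to a fluorinated quinone, the forecaster thought at once of a cycloaddition in which both new bonds would be made in one go. The drawn structures set the frame. The reaction is `C[C:8]#[N+:5][O-:7].O=C1C=C(F)C(=O)[CH:3]=[CH:1]1>>C[C:8]1=[N:5][O:7][C@@H:1]2C(=O)C=C(F)C(=O)[C@H:3]12`, and partner A is `C[C:8]#[N+:5][O-:7]`, which bears N5, O7 and C8, and partner B is `O=C1[CH:1]=[CH:3]C(=O)C(F)=C1`, which bears C1 and C3. C8 carries the methyl group and sits at one end of the three-atom unit C8, N5, O7; O7 is the other end and bears the formal negative charge. C1 and C3 are the two carbons of the quinone double bond that carries only hydrogens, and each of them is joined to a carbonyl carbon. The fluorine sits on the other double bond of the six-membered ring. C8-C3 forms and O7-C1 forms, so a five-membered ring closes and ends up fused to the quinone ring.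

The forecaster reasoned that the double bond between C1 and C3 would be hungry for electrons, since it thought both carbonyl groups and the distant fluorine should pull on it. It reasoned, mistakenly, that the carbon end of the nitrile oxide should be the better nucleophile of the two ends, when in fact the nucleophilic end is the oxygen. The main orbital contact was expected to run from the filled orbital of the nitrile oxide to the empty orbital of the quinone. From this the forecaster concluded that the carbon-carbon contact would be the tighter one at the top of the hill and that the oxygen-carbon contact should be the longer one. The forecaster argued that the reaction should release a lot of energy, because a pi bond and a weak pi system would be traded for two sigma bonds. It inferred that the top of the hill should therefore come early. For the barrier, the forecaster thought that nitrile oxides would add readily even to plain alkenes and that the quinone should make things easier still. It assumed that bending the nitrile oxide and disturbing the conjugation of the quinone would still cost something, and it expected that cost to keep the barrier from vanishing.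

Now to what the optimised structures show, geometry first. In the calculation the path has a single stage, and the reacting atoms form a ring of five atoms at the saddle point, which has a single imaginary frequency of 407i cm-1. The carbon-carbon contact comes out as a C8-C3 distance of 2.16 Å at the transition state. The forecast of 2.20 Å for C8-C3 is 0.04 Å longer than the calculated value and counts as a hit. For scale, the finished ring has a C8-C3 distance of 1.53 Å at the product end of the path. Turning to the oxygen end, the saddle point shows an O7-C1 distance of 2.20 Å at the transition state. On this second distance, the forecast of 2.45 Å for O7-C1 is 0.25 Å longer than the calculated value. In the finished ring the same contact is an O7-C1 distance of 1.45 Å at the product end of the path.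

How far have the bonds come at that geometry? A word on the bookkeeping: the charges are IAO charges and the bond orders are of Wiberg's kind, in the IAO basis, at B3LYP-D3(BJ)/def2-SVP. By that count C8-C3 stands at 33% of its change in bond order at the transition state, and O7-C1 stands at 29% of its change in bond order. Averaged, the two forming bonds have made 31% of their change in bond order on average. As for where the saddle point lies on the path, the blind forecast that the transition state would be early holds: the saddle point is early.

The frontier orbitals can be read next. The computed levels say that the gap from the HOMO of partner A to the LUMO of partner B at B3LYP-D3(BJ)/def2-SVP, 3.0 eV, is smaller than the gap from the HOMO of partner B to the LUMO of partner A at B3LYP-D3(BJ)/def2-SVP, 8.6 eV. In terms of charge moved between the two molecules, partner A has given up 0.09 e of charge at the transition state.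

That leaves the energies, and a convention is needed for them: barriers are counted from the separated molecules; unless something else is named they are given in electronic energy, in the gas phase, at ωB97M-V/def2-TZVP//B3LYP-D3(BJ)/def2-SVP. The overall change from the two reactants to the fused product is a reaction energy of -41.5 kcal/mol in electronic energy between the separate, relaxed molecules of the two sides at ωB97M-V/def2-TZVP//B3LYP-D3(BJ)/def2-SVP in the gas phase. What does it cost to bring each molecule into shape? Here the electronic distortion energy of partner B at B3LYP-D3(BJ)/def2-SVP in the gas phase, 5.2 kcal/mol, is smaller than that of partner A, 20.3 kcal/mol. The full balance is this: the 20.3 kcal/mol of electronic energy to distort partner A, the 5.2 kcal/mol of electronic energy to distort partner B and the electronic interaction energy of -22.2 kcal/mol between them add up to the barrier of 3.3 kcal/mol in electronic energy above the separated molecules at B3LYP-D3(BJ)/def2-SVP in the gas phase. With the energy re-evaluated on the same geometry, the climb is a barrier in electronic energy above the separated molecules at ωB97M-V/def2-TZVP//B3LYP-D3(BJ)/def2-SVP in the gas phase that comes to 7.8 kcal/mol. Against that figure, the blind forecast of 11.0 kcal/mol for the barrier in electronic energy above the separated molecules at ωB97M-V/def2-TZVP//B3LYP-D3(BJ)/def2-SVP in the gas phase lies 3.2 kcal/mol over the calculated value.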